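The groups at the reacting atoms are the thing to read off the drawing: `C[C:6](C1CC1)=[CH2:10].C[C:3](=[O:9])[O:7][OH:2]>>C[C@@:6]1(C2CC2)[CH2:10][O:2]1.C[C:3]([OH:9])=[O:7]`. As drawn, from left to right, this step is an epoxidation of an alkene by a peracid (the Prilezhaev reaction).

Take the alkene `C[C:6](C1CC1)=[CH2:10]`. Its double bond joins C6 and C10. C10 is a plain methylene end with two hydrogens and nothing else on it. C6 is the other end, and it carries no hydrogen at all: a methyl group and a cyclopropyl group sit on it. The cyclopropyl group is a three-membered carbon ring, tied to C6 through one of its ring carbons, so that ring stands directly next to the double bond.

Now the oxidant, peracetic acid, `C[C:3](=[O:9])[O:7][OH:2]`. C3 is its carbonyl carbon, with a methyl group on it, a double bond to O9 and a single bond to O7. O7 is bonded to O2 by the peroxide link O2-O7, and O2 carries H2. Both molecules are neutral as drawn, and no atom carries a formal charge.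

Now the changes, atom by atom. O2 is the atom that moves across to the alkene. The C10-O2 bond forms and the C6-O2 bond forms, so O2 ends up bonded to both alkene carbons. The O2-O7 bond breaks, and O2 parts from the acid. C10-C6 drops to a single bond. The epoxide `C[C@@:6]1(C2CC2)[CH2:10][O:2]1` has a three-membered ring of two carbons and one oxygen. In that ring C6 still carries its methyl and cyclopropyl groups, and C10 its two hydrogens. C6 now has four different groups on it, and the product is drawn with one configuration there.

The hydrogen has its own route. The O2-H2 bond breaks and the H2-O9 bond forms, in the same step, so H2 ends up on the former carbonyl oxygen. Around C3 the two oxygens trade roles: C3-O9 drops to a single bond, and O7-C3 rises to a double bond. What remains is acetic acid, `C[C:3](=[O:7])[OH:9]`, with the methyl group on C3 untouched. Counted up, three bonds form, two break and three change order, and all eight changes belong to this one step, from the two partners to the two products.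

Energies are electronic, at B3LYP-D3(BJ)/def2-SVP in the gas phase, counted from the complex of the two partners; how far a bond has come means the share made of its change in Wiberg bond order between the path's two ends. The barrier comes to 16.7 kcal/mol, the reaction energy to -57.5 kcal/mol. The saddle point has C10-O2 at 2.01 Å (bond order 0.35), C6-O2 at 2.23 Å (bond order 0.21), H2-O9 at 1.63 Å (bond order 0.15), O2-H2 at 1.01 Å (bond order 0.71) and O2-O7 at 1.84 Å (bond order 0.51). The 120 steps of its class, computed alike, have a median of 28% for how far the several forming and breaking bonds have come at the saddle point, and eight of ten lie between 23% and 32%; here it is 26% on the mean: this step lies inside that span. These steps split at their median reaction energy, -52.6 kcal/mol: the more downhill half has its saddle points at a median of 27%, the other half at 29%: in this class the bonds have come less far at the saddle points of the more downhill steps; this step is of the more downhill half. Beside two other classes computed alike, from the most downhill on, each with its median reaction energy and the median of how far the bonds have come at its saddle points: this step's own class, 120 steps: -52.6 kcal/mol, 28%; 2,117 steps of the kind a Claisen-type [3,3]-sigmatropic rearrangement of an allyl vinyl or allyl aryl ether, sulfide or amine: -16.3 kcal/mol, 44%; 408 steps of the kind a cheletropic loss of sulfur dioxide from a 3-sulfolene to a diene: +1.1 kcal/mol, 54%. Within 5 points of the median of this step's class: there lie eight of ten or more of its steps, and so much a next step of the class has to allow for; less far the more downhill that next step is. At the more reliable ωB97M-V/def2-TZVP the median reaction energy for the cheletropic loss of sulfur dioxide from a 3-sulfolene to a diene would be about +14 kcal/mol in place of +1.1 kcal/mol.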